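`[H]/N=[CH:6]/[C:4](=C)[C:1]#[C:7][NH2:8]`

Let us start with the small ring on the board: at the saddle point the reacting atoms C1, C4 and C6 make a ring of three atoms. We draw the reactant as `[H]/N=[CH:6]/[C:4](=C)[C:1]#[C:7][NH2:8]` and the product as `[H]/N=[CH:6]/[C:1]([C-:7]=[NH2+:8])=[C:4]=C`. In the reactant the imine carbon C6 hangs on C4, the carbon that also carries the methylene end and the alkyne carbon C1. In the product C6 hangs on C1. So the imine group walks from one carbon to its neighbour: C6-C1 forms, and C4-C6 breaks. Around that walk the drawing changes too. C4-C1 rises to a double bond, which leaves C4 as the middle carbon of an allene. The triple bond between the alkyne carbons goes, and N8-C7 rises to a double bond, with a formal negative charge on C7 and a formal positive charge on N8.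

Now we need an energy scale before we write anything beside the arrow. Our convention: energies are given in electronic energy at B3LYP-D3(BJ)/def2-SVP in the gas phase, unless something else is named, and a barrier is counted from the minimum at the reactant end of the path. The geometries of the saddle point and of the minima on both sides come from B3LYP-D3(BJ)/def2-SVP; every other level is a single point on those geometries.

What is open? How high is the climb to that saddle point, how does the product end lie against the reactant end, and how much does the barrier move when we change the level?

For the climb, we write down that on the geometries optimised at B3LYP-D3(BJ)/def2-SVP, the saddle point's and those of the minima on both sides, the barrier in electronic energy above the minimum at the reactant end of the path in the gas phase comes to 58.4 kcal/mol at B3LYP-D3(BJ)/def2-SVP, 59.4 kcal/mol at B3LYP/def2-SVP, 63.1 kcal/mol at M06-2X/def2-TZVP and 62.7 kcal/mol at ωB97M-V/def2-TZVP. For the product end, the geometry's own level gives a 23.1 kcal/mol reaction energy in electronic energy between the minima at the two ends of the path at B3LYP-D3(BJ)/def2-SVP in the gas phase.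

We take the dispersion term on its own, staying with the same basis set: at B3LYP-D3(BJ)/def2-SVP, in electronic energy, the D3(BJ) dispersion term moves the barrier, counted from the minimum at the reactant end of the path, by 1.0 kcal/mol, which counts as about the same. Without that term the two ends are separated by a 23.9 kcal/mol reaction energy in electronic energy between the minima at the two ends of the path at B3LYP/def2-SVP//B3LYP-D3(BJ)/def2-SVP in the gas phase.

Next on the board is the second functional name, with the other basis set. Set against B3LYP-D3(BJ)/def2-SVP, M06-2X/def2-TZVP//B3LYP-D3(BJ)/def2-SVP raises the barrier, counted from the minimum at the reactant end of the path, by 4.7 kcal/mol, both in electronic energy in the gas phase. Its single points put beside the arrow a 25.0 kcal/mol reaction energy in electronic energy between the minima at the two ends of the path at M06-2X/def2-TZVP//B3LYP-D3(BJ)/def2-SVP in the gas phase.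

Then the last name in our row, for which we find a 21.3 kcal/mol reaction energy in electronic energy between the minima at the two ends of the path at ωB97M-V/def2-TZVP//B3LYP-D3(BJ)/def2-SVP in the gas phase. As for its barrier, set against B3LYP-D3(BJ)/def2-SVP, ωB97M-V/def2-TZVP//B3LYP-D3(BJ)/def2-SVP raises the barrier, counted from the minimum at the reactant end of the path, by 4.3 kcal/mol, both in electronic energy in the gas phase.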